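In the step `C/[C:6](=[CH:8]/[C:9](C(F)(F)F)=[O:3])[O:7][C:5](=O)c1cccc(Cl)c1>>C[C:6](/[CH:8]=[C:9](/C(F)(F)F)[O:3][C:5](=O)c1cccc(Cl)c1)=[O:7]`, a methyl group sits on C6 and a trifluoromethyl group on C9, and C8 between them bears one hydrogen. The step drawn here, read from left to right, is a 1,5-shift of an acyl group between the two oxygens of an enol ester of a 1,3-dicarbonyl compound.

The reactant `C/[C:6](=[CH:8]/[C:9](=[O:3])C(F)(F)F)[O:7][C:5](=O)c1cccc(Cl)c1` is a single molecule, and the product is an isomer of it. In the reactant, C6 is the enol carbon: it bears the methyl group, a double bond to C8 and a single bond to O7. O7 carries the acyl carbon C5. C5 holds a doubly bonded oxygen of its own and a benzene ring with a chlorine at a meta position; that oxygen and that ring keep their bonds to C5 throughout. At the far end of the chain stands a ketone, in which C9 bears the trifluoromethyl group and a double bond to O3. The five atoms O7, C6, C8, C9 and O3 make up the open chain along which the acyl group shifts, from the oxygen on the methyl-bearing carbon to the oxygen on the trifluoromethyl-bearing carbon.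

The bond changes centre on C5 and on this chain. O3-C5 forms and O7-C5 breaks. In the same step, C9-C8 rises to a double bond and C6-O7 rises to a double bond, while O3-C9 drops to a single bond and C8-C6 drops to a single bond.

The product `C[C:6](=[O:7])/[CH:8]=[C:9](\[O:3][C:5](=O)c1cccc(Cl)c1)C(F)(F)F` is new in two places: C6 now bears a ketone oxygen, O7, next to its methyl group, and C9 now bears the acylated oxygen, O3, next to its trifluoromethyl group.

Gas phase, electronic energies, barriers from the reactant at its lowest located minimum; the geometries come from B3LYP-D3(BJ)/def2-SVP. +0.1 kcal/mol: by so much this step's barrier moves from B3LYP-D3(BJ)/def2-SVP, 15.8 kcal/mol, to B3LYP-D3(BJ)/def2-TZVP, 15.9 kcal/mol. Over 160 steps of the class, computed alike, that change has a median of -0.1 kcal/mol; its middle eight tenths run from -0.5 kcal/mol to +0.7 kcal/mol: this step lies inside that span. A small median move, -0.1 kcal/mol: on a next step of this class computed alike allow for 0.8 kcal/mol around the barrier at B3LYP-D3(BJ)/def2-SVP with the median added: so near the sum came to the barrier at B3LYP-D3(BJ)/def2-TZVP in eight of ten or more of these steps. Tried on this step: 15.7 kcal/mol expected, 15.9 kcal/mol found at B3LYP-D3(BJ)/def2-TZVP: off by 0.2 kcal/mol, inside the allowance.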